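Start with the groups on and beside the reacting atoms, and read this drawing along with me: `C[C:5]1=[C:6](Br)[C@H:1]2CC[C@@H:9]1[C:7]2=[O:2]>>C[C:5]1=[CH:9]CC[CH:1]=[C:6]1Br.[C-:7]#[O+:2]`. As drawn, from left to right, this step is a cheletropic loss of carbon monoxide from a cyclic ketone to a diene. What do you see around the ketone? The carbonyl carbon C7 carries O2 and is bonded to C1 and C9. Each of those two carbons holds one hydrogen and one ring methylene group. C1 is also bonded to C6, which bears a bromine atom, and C9 to C5, which bears a methyl group. C5 and C6 are joined by a double bond. What kind of molecule is the reactant? It is a bridged bicyclic ketone: a six-membered carbon ring spanned by a one-carbon bridge, and that bridge is the carbonyl group. And the product side? There you have two separate molecules. One is the diene `C[C:5]1=[CH:9]CC[CH:1]=[C:6]1Br`, a six-membered ring. The other is carbon monoxide, `[C-:7]#[O+:2]`, drawn with a triple bond between C7 and O2, a formal negative charge on C7 and a formal positive charge on O2. Which bonds are gone? C1-C7 breaks and C9-C7 breaks. What is new in the ring? C1-C6 rises to a double bond, C5-C9 rises to a double bond, and C6-C5 drops to a single bond. The geometries come from B3LYP-D3(BJ)/def2-SVP and stay the same at both levels; a reaction energy is the difference between the separate, relaxed molecules of the two sides; electronic energies in the gas phase are used throughout. This step's reaction energy reads 8.4 kcal/mol at B3LYP/def2-SVP and 12.5 kcal/mol at B3LYP-D3(BJ)/def2-SVP; the shift is +4.1 kcal/mol. Among the 454 steps counted for this class, the shift has a median of +3.7 kcal/mol, eight of ten from +2.7 kcal/mol to +4.2 kcal/mol; this step, one of those counted, lies inside that span. For a further step in this class, the reaction energy at B3LYP-D3(BJ)/def2-SVP is estimated as the one at B3LYP/def2-SVP plus 3.7 kcal/mol, give or take 1.0 kcal/mol, that span's farthest reach from its median; it is the shift's spread that the margin measures: how near either level comes to the true value is another matter. Applied to this step, the rule turns 8.4 kcal/mol into 12.1 kcal/mol (plus 3.7 kcal/mol), against 12.5 kcal/mol at B3LYP-D3(BJ)/def2-SVP, 0.4 kcal/mol away, inside the margin.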